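Student's question: in `N#Cc1ccc([C:8]#[N+:4][S-:2])cc1.C[C:6]#[C:7]Br>>C[c:6]1[c:8](-c2ccc(C#N)cc2)[n:4][s:2][c:7]1Br`, what happens at the reacting atoms, and what does the step cost in energy?

Start with the groups on those atoms. C8 bears an aryl ring with a cyano group on it, and a triple bond joins C8 to N4, which carries S2. N4 has a formal plus charge and S2 a formal minus charge. In the other molecule a triple bond joins C6 and C7. C6 bears a methyl group and C7 a bromine atom. Partner A is `N#Cc1ccc([C:8]#[N+:4][S-:2])cc1`, which bears S2, N4 and C8, and partner B is `C[C:6]#[C:7]Br`, which bears C6 and C7.

Two bonds form: C8-C6 and S2-C7. The product drawn holds a five-membered ring. The step drawn here, read from left to right, is a 1,3-dipolar cycloaddition of a nitrile sulfide to an alkyne. When bonds are weighed below, the charges are IAO charges and the bond orders are of Wiberg's kind, in the IAO basis, at B3LYP-D3(BJ)/def2-SVP.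

The forecaster reasoned that the carbon-carbon pairing would be driven most strongly by overlap between compact p orbitals. It expected C8-C6 to be the further advanced bond at the transition state. The forecaster thought that a large, diffuse sulfur and a long final bond should leave S2-C7 stretched at the saddle point, with a smaller fraction of its bond order developed. The forecaster reasoned that partner A would be a reactive dipole toward alkynes, but that partner B would not be strongly activated and that bending the two linear molecules would cost energy.

Now to the saddle point. The optimised structure has C8-C6 at 2.42 Å and S2-C7 at 2.64 Å at the transition state. The forecast of 2.20 Å for C8-C6 was 0.22 Å too short. On the sulfur side, the forecast of 2.50 Å for S2-C7 was 0.14 Å too short, which counts as a hit. The path ends with C8-C6 at 1.45 Å at the product end of the path and S2-C7 at 1.73 Å.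

How far has each forming bond come? C8-C6 has covered 16% of the way to its product bond order at the transition state, and S2-C7 has covered 21% of the way to its product bond order. In bond orders, the bond order of C8-C6 at the transition state, 0.19, and that of S2-C7, 0.24, are about the same. The blind forecast that C8-C6 would be further along than S2-C7 at the transition state does not hold: S2-C7 and C8-C6 are about equally far along at the transition state. The saddle point shows a synchronicity of 0.88 at the transition state. The saddle point is early, and along the path the bonds change in one stage. The drawn triple bonds appear there as C8-N4 with a bond order of 2.18 at the transition state and C6-C7 with a bond order of 2.52.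

Which partner gives up electrons on the way to this point? Partner A has given up 0.08 e of charge at the transition state, and partner B has taken up 0.08 e of charge at the transition state.

That leaves the energy. The level is ωB97M-V/def2-TZVP//B3LYP-D3(BJ)/def2-SVP in the gas phase and the energies are given in electronic energy, unless something else is named; a barrier is counted from the complex of the two partners. For this step the calculation gives a barrier in electronic energy above the complex of the two partners at ωB97M-V/def2-TZVP//B3LYP-D3(BJ)/def2-SVP in the gas phase that comes to 20.0 kcal/mol. The blind forecast of 15.0 kcal/mol for the barrier in electronic energy above the complex of the two partners at ωB97M-V/def2-TZVP//B3LYP-D3(BJ)/def2-SVP in the gas phase was 5.0 kcal/mol too low. The step closes with a -83.6 kcal/mol reaction energy in electronic energy between the minima at the two ends of the path at ωB97M-V/def2-TZVP//B3LYP-D3(BJ)/def2-SVP in the gas phase.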